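The bonds that have to be made and broken carry their atom labels in the reaction `CC(=O)[C:3]#[N+:2][O-:6].FC(F)(F)[C:7]#[CH:5]>>CC(=O)[c:3]1[n:2][o:6][c:7](C(F)(F)F)[cH:5]1`. As drawn, from left to right, this step is a 1,3-dipolar cycloaddition of a nitrile oxide to an alkyne. Two bonds form, C3-C5 and O6-C7, and no bond of the drawing breaks. The nitrile oxide `CC(=O)[C:3]#[N+:2][O-:6]` contributes the chain of atoms C3, N2 and O6, with a triple bond C3-N2, a formal positive charge on N2 and a formal negative charge on O6. C3 bears an acetyl group, attached through its carbonyl carbon. The alkyne `[CH:5]#[C:7]C(F)(F)F` contributes C5 and C7, joined by a triple bond. C5 is the terminal carbon and bears one hydrogen, while C7 bears the trifluoromethyl group. The new bond C3-C5 joins the acetyl-bearing carbon to the hydrogen-bearing alkyne carbon, and the new bond O6-C7 joins the oxygen to the carbon with the trifluoromethyl group. The product `CC(=O)[c:3]1[cH:5][c:7](C(F)(F)F)[o:6][n:2]1` is an isoxazole with no formal charges, its five-membered ring running C3, N2, O6, C7, C5, and C3-N2 and C5-C7, triple in the reactants, are ring bonds there. Nothing was optimised in a solvent model: the gas-phase geometries are kept, and the energy in such a model is computed on them as they are; every barrier here is an electronic energy at B3LYP-D3(BJ)/def2-SVP; as its zero a barrier has the separated molecules. In the gas phase this step's barrier is 5.0 kcal/mol; in a conductor-like polarizable continuum model of toluene it is 5.9 kcal/mol: a change of +0.9 kcal/mol. Across the 285 steps counted in this class, the shift of the barrier has +1.1 kcal/mol as its median and +0.6 kcal/mol to +1.6 kcal/mol as the span of eight in ten; this step belongs to those counted and lies within that span. As for a further step of this class, the class's rule gives that step's barrier in the conductor-like model of toluene as the one in the gas phase plus 1.1 kcal/mol, the margin being 0.5 kcal/mol (so far does the span reach from its median); no error of a continuum model is in that margin, only the spread of the shift. On the present step 5.0 kcal/mol plus 1.1 kcal/mol comes out at 6.1 kcal/mol; the barrier computed in the conductor-like model of toluene is 5.9 kcal/mol, a distance of 0.2 kcal/mol, inside the margin; without the 1.1 kcal/mol of the rule the gap is 0.9 kcal/mol.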